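The methyl member, as drawn: `Cc1cccc[c:6]1[O:4][C:5](C)=[S:2]>>Cc1cccc[c:6]1[S:2][C:5](C)=[O:4]`. The phenoxy member, as drawn: `C[C:5](=[S:2])[O:4][c:6]1ccccc1Oc1ccccc1>>C[C:5]([S:2][c:6]1ccccc1Oc1ccccc1)=[O:4]`. Read from left to right, both reactions drawn here are of one class: each is a 1,3 shift of an aryl group from oxygen to sulfur in O-aryl thiono compounds.

What stays the same in both: the whole reacting chain. A benzene ring holds O4 on its ring carbon C6, O4 is joined to C5, and C5 carries a methyl group and a double bond to S2. Each starting molecule is therefore an aryl ester of acetic acid with sulfur standing where the carbonyl oxygen sits in a plain ester. Four atoms to track: C6, O4, C5 and S2.

In both reactions C6-S2 forms and C6-O4 breaks. O4-C5 rises to a double bond, and C5-S2 drops to a single bond.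

The one change between the members is on the ring. Look at the ring carbon bonded directly to C6. In the methyl member it bears a methyl group. In the phenoxy member it bears a phenoxy group: an oxygen atom linked onward to a second benzene ring. This group therefore stands next to a reacting atom, on the neighbouring carbon and not on C6 itself. The phenoxy oxygen is not one of the labelled atoms, and none of its bonds forms or breaks.

Each product is a thioester: the ring sits on S2, and C5 is a carbonyl carbon with its methyl group. The varied group stays on the neighbour of C6.

No lower barrier is named where the two lie within 1.0 kcal/mol; every barrier below is computed at B3LYP-D3(BJ)/def2-SVP in the gas phase; the two barriers have the same kind of zero: the reactant at its lowest located minimum; the geometries come from B3LYP-D3(BJ)/def2-SVP for both kinds of energy, the harmonic frequencies from the same level; a free energy here means 298.15 K and an ideal gas at 1 atm for every molecule. For the methyl member the barrier in electronic energy is 41.9 kcal/mol, for the phenoxy member it is 41.9 kcal/mol: the two are the same to the tenth, too close to call. In free energy one finds a barrier of 39.3 kcal/mol for the methyl member and of 40.4 kcal/mol for the phenoxy member; the gap is 1.1 kcal/mol, and the lower barrier is the methyl member's. Between electronic energy and free energy the two barriers move by -2.6 kcal/mol (the methyl member) and -1.5 kcal/mol (the phenoxy member); taken as the phenoxy member's barrier less the methyl member's, the gap is 0.0 kcal/mol in electronic energy and +1.1 kcal/mol in free energy, a move of 1.1 kcal/mol. Taking the counted pairs of the class together, 177 pairs of 162 reactions, the sizes of the moves have these medians: 1.4 kcal/mol for a barrier, 0.3 kcal/mol for a gap; for eight of ten gaps the move is 0.6 kcal/mol or less; of the 48 pairs whose gap is called in electronic energy, the order in free energy is the same in 34, the reverse in none and too close to call in 14; this pair is among those counted. Where a further pair of the class comes in, what the gap is in electronic energy serves as the estimate in free energy, and eight of ten stay within 0.6 kcal/mol of that; the barriers themselves move at least twice as far: 1.4 kcal/mol in the median against 0.3 kcal/mol; these numbers are on the change of the kind of energy alone, not on how true the harmonic treatment is. For this pair the gap's move is 1.1 kcal/mol: beyond the 0.6 kcal/mol that covers eight cases of ten; in electronic energy the two are too close to call; in free energy the methyl member has the lower barrier.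

How often such an estimate holds was counted on some computed cases of the class; for further cases it may hold less often.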